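In `C[Si](C)(C)[CH:1]=[N+:5]=[N-:9].COC(=O)[C:7]#[C:2]C(F)(F)F>>COC(=O)[C:7]1=[C:2](C(F)(F)F)[C@H:1]([Si](C)(C)C)[N:5]=[N:9]1` a trimethylsilyl group and one hydrogen sit on C1, a methyl ester sits on C7, and a trifluoromethyl group sits on C2.

As drawn, from left to right, this step is a 1,3-dipolar cycloaddition of a diazo compound to an alkyne.

In the first molecule, C1 is the carbon end of the diazo group. It is doubly bonded to N5, and N5 is doubly bonded to the terminal nitrogen N9. The drawing puts a formal positive charge on N5 and a formal negative charge on N9. The silicon carries three methyl groups and takes part in no bond that changes. In the second molecule, a triple bond joins C7 and C2. The ester is attached to C7 through its carbonyl carbon, and neither alkyne carbon has a hydrogen. The two ends of the alkyne therefore differ, and the labels say which way round the partners meet: C1 goes to the carbon with the trifluoromethyl group, and N9 goes to the carbon with the ester. Two bonds form, C1-C2 and N9-C7. As drawn, no bond breaks. C1-N5 drops to a single bond and C2-C7 drops to a double bond, while the drawing shows a double bond between the two nitrogens on both sides of the arrow. The product has a new ring of five atoms: C7, C2, C1, N5 and N9. In it, C1 bears four different groups, with its hydrogen and silyl group still in place, and the formal charges are gone.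

Gas phase, electronic energies, barriers from the complex of the two partners; the geometries come from B3LYP-D3(BJ)/def2-SVP. The barriers here count from the complex to which the two molecules first bind: at B3LYP-D3(BJ)/def2-SVP it lies 10.8 kcal/mol below them, and from them the barrier would read -0.2 kcal/mol, a negative number. The depth of the complex is no sharp number here: in a double-zeta basis close partners borrow each other's basis functions, and that lowers both the complex and the transition state by a few kcal/mol against the separated molecules. At B3LYP-D3(BJ)/def2-SVP this step's barrier is 10.6 kcal/mol, at B3LYP-D3(BJ)/def2-TZVP 10.8 kcal/mol: a move by +0.2 kcal/mol. For that change the class's median is +0.8 kcal/mol over 248 steps computed alike; eight of ten lie between -0.1 kcal/mol and +1.7 kcal/mol; this step lies inside that span. For a next step of this class computed alike: add the class's median to the barrier at B3LYP-D3(BJ)/def2-SVP and allow for 0.9 kcal/mol: in eight of ten or more of these steps the sum lay that near the barrier at B3LYP-D3(BJ)/def2-TZVP. Held against this step: the sum, 11.4 kcal/mol, lies 0.6 kcal/mol from the barrier at B3LYP-D3(BJ)/def2-TZVP, 10.8 kcal/mol: inside the allowance; taken as it is, the barrier at B3LYP-D3(BJ)/def2-SVP misses that at B3LYP-D3(BJ)/def2-TZVP by 0.2 kcal/mol; the 248 steps counted do not include this step.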